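`CC(C)[C:6]1([S@@:7](C)=[O:4])CC[CH2:2]1`

On C6 of the four-membered ring in `CC(C)[C:6]1([S@@:7](C)=[O:4])CC[CH2:2]1>>CC(C)[C:6]1=[CH:2]CC1.C[S:7][OH:4]` sit an isopropyl group and a methylsulfinyl group; next to C6 in the ring lies C2, a methylene carbon that carries H2.

The step drawn here, read from left to right, is a sulfoxide syn elimination.

What is each molecule? The reactant `CC(C)[C:6]1([S@@:7](C)=[O:4])CC[CH2:2]1` is a cyclobutane whose C6 carries no hydrogen. Its sulfur atom S7 is bonded to C6, to a methyl group and to O4, and is drawn with a defined configuration. The hydrocarbon product `CC(C)[C:6]1=[CH:2]CC1` is a cyclobutene with the isopropyl group on C6. The sulfur product `C[S:7][OH:4]` is methanesulfenic acid, in which S7 is bonded to a methyl group and to O4, and O4 is bonded to the former H2.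

Which bonds change? H2 passes from C2 to O4: H2-C2 breaks and H2-O4 forms. C6-S7 breaks as well, which parts the sulfur fragment from the ring. C2-C6 rises to a double bond. The sulfur-oxygen bond is drawn double in the reactant and single in the sulfur product.

Barriers are heights above the reactant at its lowest located minimum; a solvent model enters by single points alone, on the geometries optimised in the gas phase; all barriers rest on electronic energies from B3LYP-D3(BJ)/def2-SVP.

In a conductor-like polarizable continuum model of acetonitrile this step's barrier is 28.0 kcal/mol; in the SMD (solvation model based on density) continuum model of acetonitrile it is 27.1 kcal/mol: the change of model shifts the barrier by -0.9 kcal/mol.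

With 117 steps of this class counted, this change of model moves the barrier by -0.7 kcal/mol in the median; -1.0 kcal/mol to -0.4 kcal/mol covers eight of ten steps; this step, itself counted, lies within that span.

Should a further step of the class come up, the class's rule gives that step's barrier in the SMD model of acetonitrile as the one in the conductor-like model of acetonitrile less 0.7 kcal/mol, plus or minus 0.3 kcal/mol, the farthest that the span runs from its median; such a margin leaves each model's own error aside.

For the step at hand, 28.0 kcal/mol less 0.7 kcal/mol gives 27.3 kcal/mol, while the SMD model of acetonitrile gives 27.1 kcal/mol, and that leaves 0.2 kcal/mol, inside the margin; with nothing taken off the gap would be 0.9 kcal/mol. On the same geometries the more reliable ωB97M-V/def2-TZVP puts this step's gas-phase barrier 12.2 kcal/mol higher than B3LYP-D3(BJ)/def2-SVP does.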